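Picture what the forecaster had on the desk: the two drawn structures, the list of bonds that change, and the name of the method. What was missing? Every number of the calculation.

You can read the same drawings yourself. The reactant is `CC(C)([C:8](C)=[O:7])[CH:6](N)[OH:5]`, the product `CC(C)([CH:8](C)[OH:7])[C:6](N)=[O:5]`. In the reactant C6 carries an amino group, the hydrogen H6 and the hydroxyl oxygen O5, which bears H5. C8 is a ketone carbon, doubly bonded to O7. One quaternary carbon with two methyl groups sits between C6 and C8. Set the product beside it. C6-H6 breaks and C8-H6 forms. O5-H5 breaks and O7-H5 forms. C6-O5 rises to a double bond, and C8-O7 drops to a single bond. The six reacting atoms close a ring at the transition state.

How did the forecaster get from there to a barrier? The forecaster pictured H6 leaving as a hydride while H5 moved as a proton, both in a single transition state. It reasoned that each transfer should help the other, and that the amino group should steady the positive character growing on C6. Against that, the forecaster argued that a hydride bridging two carbons with only one atom between them would have to bend sharply. It thought that the two methyl groups would push C6 and C8 closer, but that the bent bridge would remain costly. From this it expected a high barrier for an uncatalysed shift.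

And the look of the transition state? The forecaster judged the product, an amide with an alcohol, to be the more stable side. It expected C6-H6 to be only moderately stretched and C8-H6 to be noticeably long, and it guessed a central transition state.

Now to the calculation. The saddle point and the energies, at B3LYP-D3/TZVP, come from the RGD1 data set, which assigned the saddle point to this reaction with a trained classifier and reports no path followed from it at a DFT level; ours, on the data set's geometries, are the bond orders and charges, at B3LYP-D3(BJ)/def2-SVP. A word on conventions: barriers are counted from the reactant as the data set optimised it on its own; unless something else is named they are given in electronic energy, in the gas phase, at B3LYP-D3/TZVP. One more definition is needed: by bond order is meant the Wiberg bond order in the IAO basis, by charge the IAO charge, at B3LYP-D3(BJ)/def2-SVP on the data set's geometries.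

What does the ring look like at the saddle point? The calculation gives 1.50 Å for C8-H6 and 1.55 Å for O7-H5 and 1.61 Å for C6-H6 and 1.03 Å for O5-H5 at the transition state. On the carbon-bound hydrogen: C6-H6 has made 61% of its change in bond order, and C8-H6 has made 46% of its change in bond order. On the oxygen-bound hydrogen: O5-H5 has made 20% of its change in bond order, and O7-H5 has made 19% of its change in bond order. Over the whole set, the four forming and breaking bonds have made 37% of their change in bond order on average. The calculation also gives a charge of -0.08 e on H6.

How high is the climb? The calculation gives a barrier in electronic energy at B3LYP-D3/TZVP in the gas phase (above the reactant as the data set optimised it on its own) that comes to 48.4 kcal/mol. Between the two sides it gives a reaction energy of -13.7 kcal/mol in electronic energy at B3LYP-D3/TZVP in the gas phase (between the molecules of the two sides, each as the data set optimised it on its own). For the way back it gives a reverse barrier of 62.2 kcal/mol in electronic energy at B3LYP-D3/TZVP in the gas phase (above the product as the data set optimised it on its own).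

Now the verdicts, item by item. On the barrier: the blind forecast of 38.0 kcal/mol for the barrier in electronic energy at B3LYP-D3/TZVP in the gas phase (above the reactant as the data set optimised it on its own) lies 10.4 kcal/mol under the calculated value. On the forming bond to H6: the blind forecast of 1.42 Å for C8-H6 at the transition state is 0.08 Å shorter than the calculated value and counts as a hit. On the breaking bond to H6: the forecast of 1.33 Å for C6-H6 is 0.28 Å shorter than the calculated value. On the position of the saddle point: the blind forecast that the transition state would be central does not hold: the saddle point is early.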